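The forecaster thought at once of a carbon group shifting between the two ends of a three-carbon frame. Let us put the reaction on the board, `[H]/N=[CH:8]\[C:9](=O)/[CH:2]=[C:7](/N)O>>[H]/N=[CH:8]\[C:7](N)(O)[CH:2]=[C:9]=O`, and read it ourselves. In the reactant `[H]/N=[CH:8]\[C:9](=O)/[CH:2]=[C:7](/N)O` the imine carbon C8 is bonded to the carbonyl carbon C9. C9 is bonded to C2, and C2 is double-bonded to C7, which carries the amino and the hydroxyl group. In the product `[H]/N=[CH:8]\[C:7](N)(O)[CH:2]=[C:9]=O` C8 is bonded to C7. So C7-C8 forms and C9-C8 breaks. C9-C2 rises to a double bond, C7-C2 drops to a single bond, and the four reacting atoms C7, C8, C9 and C2 make a ring at the saddle point.

Now the reasoning from the structures alone. The forecaster pictured C8 partly bound to both C9 and C7 at the saddle point. It reasoned that the migrating carbon could not keep good overlap with both termini at once, so the barrier should be large. The forecaster argued that the two heteroatom groups on C7 would push electrons toward C2, and that the imine carbon would leave C9 with some character of a stabilised anion. It thought that this polarity would bring the barrier down somewhat. The forecaster judged that the product should lie above the reactant, because the conjugated system would be given up and a ketene would be made. It inferred that the transition state should therefore be late, and that the two partial bonds should be of nearly equal length.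

We turn to what the calculation gives, geometry before anything else. At the saddle point we find 2.14 Å for C7-C8 and 1.95 Å for C9-C8 at the transition state. For what stands behind these distances we need a convention: the charges are IAO charges and the bond orders are of Wiberg's kind, in the IAO basis, at B3LYP-D3(BJ)/def2-SVP on the data set's geometries. The calculation gives a C7-C8 bond order of 0.32 at the transition state and a C9-C8 bond order of 0.43. On how far each has come: C7-C8 stands at 34% of its change in bond order, and C9-C8 stands at 55% of its change in bond order. For the pair, on average the two forming and breaking bonds stand at 45% of their change in bond order. The two bonds of the frame show a C9-C2 bond order of 1.53 and a C7-C2 bond order of 1.03. For the polarity we look at the charges, and the calculation gives C8 with a charge of -0.11 e, C9 with a charge of 0.36 e and C7 with a charge of 0.41 e.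

Next the energies, and here too a convention: barriers are counted from the reactant as the data set optimised it on its own; unless something else is named they are given in electronic energy, in the gas phase, at B3LYP-D3/TZVP. The energies are the RGD1 data set's own, at B3LYP-D3/TZVP; the set assigned the saddle point to this reaction with a trained classifier and reports no path followed from it at a DFT level; bond orders and charges are ours, at B3LYP-D3(BJ)/def2-SVP on the data set's geometries. For the step as we wrote it the calculation gives an 83.2 kcal/mol barrier in electronic energy at B3LYP-D3/TZVP in the gas phase (above the reactant as the data set optimised it on its own). Between the two sides it gives a reaction energy of 29.1 kcal/mol in electronic energy at B3LYP-D3/TZVP in the gas phase (between the molecules of the two sides, each as the data set optimised it on its own). For the way back it gives a 54.1 kcal/mol reverse barrier in electronic energy at B3LYP-D3/TZVP in the gas phase (above the product as the data set optimised it on its own).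

Now we go through the guesses one by one. On the forming bond: the blind forecast of 2.10 Å for C7-C8 at the transition state came out 0.04 Å too short, which counts as a hit. On the breaking bond: the forecast of 2.15 Å for C9-C8 came out 0.20 Å too long. On the look of the saddle point: the blind forecast that the transition state would be late does not hold: the transition state is central. On the height: the blind forecast of 52.0 kcal/mol for the barrier in electronic energy at B3LYP-D3/TZVP in the gas phase (above the reactant as the data set optimised it on its own) came out 31.2 kcal/mol too low.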